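`CO[CH:6]=[CH2:2].Fc1c(F)c(F)c([C:1](=[O:3])[O:7][OH:8])c(F)c1F`

A methoxy group sits on C6 of the alkene `CO[CH:6]=[CH2:2]`, and the other alkene carbon, C2, is a methylene end. In the peracid `Fc1c(F)c(F)c([C:1](=[O:3])[O:7][OH:8])c(F)c1F`, C1 bears the carbonyl oxygen O3, the peroxy oxygen O7 and a ring with five fluorine atoms, while O7 is joined to O8, which carries H8. The whole step is drawn as `CO[CH:6]=[CH2:2].Fc1c(F)c(F)c([C:1](=[O:3])[O:7][OH:8])c(F)c1F>>CO[C@H:6]1[CH2:2][O:8]1.Fc1c(F)c(F)c([C:1]([OH:3])=[O:7])c(F)c1F`.

As drawn, from left to right, this step is an epoxidation of an alkene by a peracid (the Prilezhaev reaction).

As drawn, C2-O8 and C6-O8 form, H8-O3 forms, and O8-H8 and O8-O7 break. In the same step C2-C6 drops to a single bond, C1-O3 drops to a single bond and O7-C1 rises to a double bond. The product `CO[C@H]1CO1` holds a three-membered ring of two carbons and one oxygen.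

From these structures one would expect the groups on both partners to ease the transfer. The forecaster reasoned that the methoxy lone pair should feed the double bond and make it readily attacked. It reasoned that the five fluorine atoms should give a far better leaving group and a more electrophilic O8. The forecaster concluded that the barrier should lie noticeably below that of a plain alkene with a plain peracid. For the reaction energy, the forecaster argued from bond accounting. It reasoned that a weak oxygen-oxygen bond and a carbon-carbon pi bond would be traded for two strong carbon-oxygen bonds. The new three-membered ring should give back part of that gain, but the forecaster expected a strongly downhill step.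

Energies are given in electronic energy at ωB97M-V/def2-TZVP//B3LYP-D3(BJ)/def2-SVP in the gas phase and a barrier is counted from the separated molecules, unless something else is named. On that count the calculation finds a barrier that comes to 17.6 kcal/mol above the separated molecules, in electronic energy at ωB97M-V/def2-TZVP//B3LYP-D3(BJ)/def2-SVP in the gas phase. The blind forecast of 11.0 kcal/mol for the barrier in electronic energy above the separated molecules at ωB97M-V/def2-TZVP//B3LYP-D3(BJ)/def2-SVP in the gas phase was 6.6 kcal/mol too low.

The two partners also form a complex, and this offers a second starting point. From there the saddle point has a barrier that comes to 24.4 kcal/mol above the complex of the two partners, in electronic energy at ωB97M-V/def2-TZVP//B3LYP-D3(BJ)/def2-SVP in the gas phase. Counted from the complex of the two partners the barrier in electronic energy at B3LYP-D3(BJ)/def2-SVP in the gas phase is 9.7 kcal/mol higher than counted from the separated molecules. The depth of the complex is no sharp number here: in a double-zeta basis close partners borrow each other's basis functions, and that lowers both the complex and the transition state by a few kcal/mol against the separated molecules.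

The next thing to vary is the method applied to the fixed geometries. One set of structures, the saddle point and the minima on both sides as optimised at B3LYP-D3(BJ)/def2-SVP, gives a barrier in electronic energy above the separated molecules in the gas phase of 6.4 kcal/mol at B3LYP-D3(BJ)/def2-SVP, 7.0 kcal/mol at B3LYP-D3(BJ)/def2-TZVP, 10.3 kcal/mol at PBE0-D3(BJ)/def2-SVP, 11.2 kcal/mol at PBE0-D3(BJ)/def2-TZVP and 17.6 kcal/mol at ωB97M-V/def2-TZVP. One comparison changes the basis set alone: going from B3LYP-D3(BJ)/def2-SVP to B3LYP-D3(BJ)/def2-TZVP//B3LYP-D3(BJ)/def2-SVP, in electronic energy in the gas phase, moves the barrier, counted from the separated molecules, by 0.6 kcal/mol: the two values count as about the same. Another changes the functional alone: going from B3LYP-D3(BJ)/def2-SVP to PBE0-D3(BJ)/def2-SVP//B3LYP-D3(BJ)/def2-SVP, in electronic energy in the gas phase, raises the barrier, counted from the separated molecules, by 3.9 kcal/mol. A third changes both: going from B3LYP-D3(BJ)/def2-SVP to PBE0-D3(BJ)/def2-TZVP//B3LYP-D3(BJ)/def2-SVP, in electronic energy in the gas phase, raises the barrier, counted from the separated molecules, by 4.8 kcal/mol.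

Two continuum models come last. Going from the gas phase to a conductor-like polarizable continuum model of acetonitrile at B3LYP-D3(BJ)/def2-SVP, in electronic energy, lowers the barrier, counted from the separated molecules, by 2.2 kcal/mol, and going from the gas phase to a conductor-like polarizable continuum model of toluene at B3LYP-D3(BJ)/def2-SVP, in electronic energy, lowers the barrier, counted from the separated molecules, by 1.1 kcal/mol.

What remains is where the step leads. The path ends with a reaction energy of -53.9 kcal/mol between the minima at the two ends of the path, in electronic energy at ωB97M-V/def2-TZVP//B3LYP-D3(BJ)/def2-SVP in the gas phase. The path also shows a reaction energy of -53.5 kcal/mol between the minima at the two ends of the path, in electronic energy at B3LYP-D3(BJ)/def2-SVP in the gas phase. The two sides show a reaction energy of -50.6 kcal/mol between the separate, relaxed molecules of the two sides, in electronic energy at ωB97M-V/def2-TZVP//B3LYP-D3(BJ)/def2-SVP in the gas phase. The blind forecast of -55.0 kcal/mol for the reaction energy in electronic energy between the separate, relaxed molecules of the two sides at ωB97M-V/def2-TZVP//B3LYP-D3(BJ)/def2-SVP in the gas phase was 4.4 kcal/mol too low.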